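What has to happen to the bonds in `CC(C)O[C:9]1=[C:6](C(F)(F)F)[N:2](C)[C:7](=[O:1])[C:3]1=O>>CC(C)O[C:9](/[C:6](C(F)(F)F)=[N:2]/C)=[C:3]=O.[C-:7]#[O+:1]`, and what stands on each side?

Two bonds have to break, N2-C7 and C7-C3, and no pair of atoms that stood apart in the reactant ends up bonded. The step drawn here, read from left to right, is a loss of carbon monoxide from a pyrrole-2,3-dione to an imidoylketene. The reactant, `CC(C)O[C:9]1=[C:6](C(F)(F)F)[N:2](C)[C:7](=[O:1])[C:3]1=O`, is a five-membered ring with one nitrogen in it and two neighbouring carbonyl groups. Its nitrogen N2 carries a methyl group and is joined to the carbonyl carbon C7, whose oxygen is O1. On its other side C7 is joined to C3, the second carbonyl carbon. C3 is joined to C9, which bears an isopropoxy group through its oxygen and has a double bond to C6. C6 holds the trifluoromethyl group and is bonded to N2.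

The product side has two molecules. One is carbon monoxide, `[C-:7]#[O+:1]`, made of C7 and O1 alone, with a formal negative charge on C7 and a formal positive charge on O1. The double bond C7-O1 of the reactant is a triple bond here. The other molecule is the open-chain imidoylketene `CC(C)O[C:9](/[C:6](C(F)(F)F)=[N:2]/C)=[C:3]=O`. In it, N2-C6 rises to a double bond. C3-C9 also rises to a double bond, and C3 now stands between C9 and its oxygen with a double bond to each. C9-C6 drops to a single bond. C9 is the carbon that links the ketene unit, the isopropoxy group and C6, the carbon bearing the trifluoromethyl group.

Reaction energies are differences between the separate, relaxed molecules of the two sides; one set of geometries, optimised at B3LYP-D3(BJ)/def2-SVP, serves both levels; electronic energies in the gas phase are used throughout. From B3LYP/def2-SVP to B3LYP-D3(BJ)/def2-SVP this step's reaction energy goes from 42.2 kcal/mol to 45.8 kcal/mol: the reaction energy shifts by +3.6 kcal/mol. Within the class, over 226 counted steps, the shift has its median at +3.9 kcal/mol; +3.4 kcal/mol to +4.2 kcal/mol holds eight of ten; this step is among those counted and lies inside that span. For a further step in this class, the reaction energy at B3LYP-D3(BJ)/def2-SVP is estimated as the one at B3LYP/def2-SVP plus 3.9 kcal/mol; 0.5 kcal/mol is the margin, that span's farthest reach from its median; the margin tells how well the one level can stand in for the other in this class, not how accurate either is. This step by the rule: 42.2 kcal/mol plus 3.9 kcal/mol comes to 46.1 kcal/mol; the value computed at B3LYP-D3(BJ)/def2-SVP is 45.8 kcal/mol; the difference, 0.3 kcal/mol, is inside the margin. On the same geometries the more reliable ωB97M-V/def2-TZVP gives this step a reaction energy of +35.4 kcal/mol.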